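In `C[O:2][CH2:6][C@H:7]1C[C@H]1O` the carbon C6 is a methylene group that carries the hydrogen H6, the ether oxygen O2 with its methyl group, and the ring carbon C7. C7 belongs to a cyclopropane whose neighbouring ring carbon bears a hydroxyl group. The step written as `C[O:2][CH2:6][C@H:7]1C[C@H]1O>>C[O+:2]=[CH-:6].OC1C[CH2:7]1` splits this molecule into two fragments, `[CH-:6]=[O+:2]C` and `OC1C[CH2:7]1`. Three changes can be read off the drawn structures. The bond C6-C7 breaks, which frees the side chain from the ring. The bond C6-H6 breaks as well, and C7-H6 forms, so the hydrogen moves from the departing carbon to the ring carbon it was attached to. The bond O2-C6, drawn single in the reactant, rises to a double bond in the fragment that holds a positive formal charge on O2 and a negative one on C6. The cyclopropanol fragment keeps its ring and its hydroxyl group. At the saddle point the reacting atoms C6, C7 and H6 form a ring of three atoms.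

How high does such a hydrogen shift with loss of a carbon-carbon bond lie above the reactant, and how much energy separates the two ends of the path? On the convention for the energies, what follows is electronic energy at B3LYP-D3(BJ)/def2-SVP in the gas phase wherever nothing else is named, with each barrier counted from the minimum at the reactant end of the path. For the climb the calculation gives a barrier of 79.8 kcal/mol in electronic energy above the minimum at the reactant end of the path at B3LYP-D3(BJ)/def2-SVP in the gas phase. For the whole step it gives a reaction energy of 65.1 kcal/mol in electronic energy between the minima at the two ends of the path at B3LYP-D3(BJ)/def2-SVP in the gas phase.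

How does the number move when the level changes while the geometries stay those of the optimisation? The same functional with its dispersion term removed comes next, and here the calculation gives a barrier of 79.9 kcal/mol in electronic energy above the minimum at the reactant end of the path at B3LYP/def2-SVP//B3LYP-D3(BJ)/def2-SVP in the gas phase. As for the term itself, at B3LYP-D3(BJ)/def2-SVP, in electronic energy, the D3(BJ) dispersion term moves the barrier, counted from the minimum at the reactant end of the path, by 0.1 kcal/mol, which counts as about the same. For the step as a whole this single point yields a reaction energy of 63.6 kcal/mol in electronic energy between the minima at the two ends of the path at B3LYP/def2-SVP//B3LYP-D3(BJ)/def2-SVP in the gas phase.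

The other functional of the set comes with its own basis set, and the calculation gives a barrier of 84.9 kcal/mol in electronic energy above the minimum at the reactant end of the path at M06-2X/def2-TZVP//B3LYP-D3(BJ)/def2-SVP in the gas phase. Its value for the whole step is a reaction energy of 64.8 kcal/mol in electronic energy between the minima at the two ends of the path at M06-2X/def2-TZVP//B3LYP-D3(BJ)/def2-SVP in the gas phase. Against the level of the geometry, going from B3LYP-D3(BJ)/def2-SVP to M06-2X/def2-TZVP//B3LYP-D3(BJ)/def2-SVP, in electronic energy in the gas phase, raises the barrier, counted from the minimum at the reactant end of the path, by 5.1 kcal/mol.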